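On seeing `C[C:7]#[C:9]C.C[NH:3][CH:1]=O>>C/[C:7](=[C:9](\C)[NH:3]C)[CH:1]=O`, the forecaster thought of one concerted insertion of the carbon-carbon triple bond into the amide carbon-nitrogen bond. Partner A is `C[NH:3][CH:1]=O`, which bears C1 and N3, and partner B is `C[C:7]#[C:9]C`, which bears C7 and C9. As drawn, C1-C7 and N3-C9 form and N3-C1 breaks. The drawn product has a double bond between C7 and C9, with one methyl group on each of these carbons, the formyl group on C7 and the nitrogen with its methyl group on C9. C1, N3, C7 and C9 are the four atoms of the ring that the reacting atoms form at the transition state.

The forecaster reasoned that a four-centre addition across a triple bond without a metal would be intrinsically costly. It reasoned that the bond to be broken would be strengthened by delocalization of the nitrogen lone pair into the carbonyl. The forecaster argued that the nitrogen would have to give up that conjugation before it could attack C9. The forecaster judged that a forbidden-like topology and a strong bond to break would fix the barrier. For the saddle point, the forecaster expected N3-C1 to be stretched but still present, and it expected C1-C7 to be still long. It guessed that the transition state would lie near the middle of the path.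

What the calculation supplies is a saddle point with a single imaginary frequency of 556i cm-1. In that mode, N3-C9 makes up 51% of the stretching of the three forming and breaking bonds in the imaginary mode. C1-C7 makes up 44% of the stretching of the three forming and breaking bonds in the imaginary mode, and N3-C1 makes up 5% of the stretching of the three forming and breaking bonds in the imaginary mode.

The first question is the bond that must break. At the reactant end of the path the optimised structure has N3-C1 at 1.36 Å at the reactant end of the path, and the saddle point has N3-C1 at 1.54 Å at the transition state. The forecast of 1.75 Å for N3-C1 is 0.21 Å longer than the calculated value. The next question is the forming carbon-carbon bond. The saddle point has C1-C7 at 1.80 Å. The forecast of 2.05 Å for C1-C7 is 0.25 Å longer than the calculated value. The new partner of the nitrogen comes next, and the same geometry gives N3-C9 at 2.08 Å. For scale, the product end of the path brings C1-C7 at 1.46 Å at the product end of the path and N3-C9 at 1.37 Å.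

A length alone leaves open how much bonding is present at each contact, and bond orders address that question. Bond orders are Wiberg bond orders in the IAO basis and charges are IAO charges, at B3LYP-D3(BJ)/def2-SVP. The two forming bonds carry a C1-C7 bond order of 0.54 at the transition state and an N3-C9 bond order of 0.32. In the same structure the two bonds of the starting molecules carry an N3-C1 bond order of 0.84 and a C7-C9 bond order of 2.15. Expressed as progress, C1-C7 has made 47% of its change in bond order, N3-C9 has made 26% of its change in bond order, and N3-C1 has made 34% of its change in bond order. On average the three forming and breaking bonds stand at 36% of their change in bond order. The same structure has a synchronicity of 0.84 at the transition state. As to where the saddle point lies on the path, the blind forecast that the transition state would be central does not hold: the transition state is early.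

The structural account still needs the movement of charge between the two molecules. Partner B has given up 0.17 e of charge at the transition state, and partner A has taken up 0.17 e of charge at the transition state. Atom by atom, the reactant end has a charge of -0.08 e on C9 at the reactant end of the path and the saddle point has a charge of 0.10 e on C9 at the transition state. For the formyl carbon, the reactant end has a charge of 0.31 e on C1 at the reactant end of the path and the saddle point has a charge of 0.29 e on C1 at the transition state. Turning to the frontier orbitals, the gap from the HOMO of partner A to the LUMO of partner B at B3LYP-D3(BJ)/def2-SVP, 8.5 eV, is larger than the gap from the HOMO of partner B to the LUMO of partner A at B3LYP-D3(BJ)/def2-SVP, 7.5 eV.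

The energies remain, and their convention comes with them. Here the level is ωB97M-V/def2-TZVP//B3LYP-D3(BJ)/def2-SVP in the gas phase and the energies are given in electronic energy, unless something else is named; a barrier is counted from the complex of the two partners. Across the whole step the calculation arrives at a reaction energy in electronic energy between the minima at the two ends of the path at ωB97M-V/def2-TZVP//B3LYP-D3(BJ)/def2-SVP in the gas phase that comes to -17.4 kcal/mol. For the climb itself, on the geometries optimised at B3LYP-D3(BJ)/def2-SVP, the saddle point's and those of the minima on both sides, the barrier in electronic energy above the complex of the two partners in the gas phase comes to 56.1 kcal/mol at B3LYP-D3(BJ)/def2-SVP, 59.5 kcal/mol at M06-2X/def2-TZVP and 57.6 kcal/mol at ωB97M-V/def2-TZVP. The blind forecast of 58.0 kcal/mol for the barrier in electronic energy above the complex of the two partners at ωB97M-V/def2-TZVP//B3LYP-D3(BJ)/def2-SVP in the gas phase lies 0.4 kcal/mol over the calculated value and counts as a hit.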